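I have to make two bonds in `Cl[C:6]1=[CH:9]C[CH:7]=[CH:4]1.N#Cc1cccc([CH:1]=[O:5])c1>>N#Cc1cccc([C@H:1]2[C@H:7]3C[C@H:9]([C:6](Cl)=[CH:4]3)[O:5]2)c1`: C7-C1 and C9-O5. Nothing else is lost outright. C7-C4, C6-C9 and C1-O5 each drop to a single bond. C4-C6 rises to a double bond. The chlorine stays on C6, and the cyano group stays on the benzene ring. As drawn, from left to right, this step is a hetero-Diels-Alder reaction of a diene with a heterodienophile. The saddle point is exo, and its reacting atoms form a ring of six atoms.

I commit to one set of structures. The saddle point and the minima on both sides were optimised at B3LYP-D3(BJ)/def2-SVP. Every other level is a single point on those structures. So I have three questions. How high is the barrier at the geometry's own level? What does each other level give? How far does each one differ from the geometry's own level?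

I fix my terms now: the level is B3LYP-D3(BJ)/def2-SVP in the gas phase, the energies are given in electronic energy and a barrier is counted from the separated molecules, unless something else is named. My starting value is a barrier of 18.2 kcal/mol at B3LYP-D3(BJ)/def2-SVP in the gas phase, in electronic energy, above the separated molecules. Now I go through the other levels, one functional at a time. The first single point brings a barrier of 25.4 kcal/mol at B3LYP/6-31G(d)//B3LYP-D3(BJ)/def2-SVP in the gas phase, in electronic energy, above the separated molecules. I keep that basis set and change the functional, and I get a barrier of 18.6 kcal/mol at M06-2X/6-31G(d)//B3LYP-D3(BJ)/def2-SVP in the gas phase, in electronic energy, above the separated molecules. The last functional comes with two basis sets. With the basis set of the geometry, I find a barrier of 20.7 kcal/mol at ωB97X-D/def2-SVP//B3LYP-D3(BJ)/def2-SVP in the gas phase, in electronic energy, above the separated molecules. With the remaining one, I find a barrier of 22.5 kcal/mol at ωB97X-D/6-311+G(d,p)//B3LYP-D3(BJ)/def2-SVP in the gas phase, in electronic energy, above the separated molecules.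

Now the reaction energies, in the same order. I start from a reaction energy of -7.4 kcal/mol at B3LYP-D3(BJ)/def2-SVP in the gas phase, in electronic energy, between the separate, relaxed molecules of the two sides. Next I note a reaction energy of -0.6 kcal/mol at B3LYP/6-31G(d)//B3LYP-D3(BJ)/def2-SVP in the gas phase, in electronic energy, between the separate, relaxed molecules of the two sides. The following level brings a reaction energy of -14.6 kcal/mol at M06-2X/6-31G(d)//B3LYP-D3(BJ)/def2-SVP in the gas phase, in electronic energy, between the separate, relaxed molecules of the two sides. Then comes a reaction energy of -12.7 kcal/mol at ωB97X-D/def2-SVP//B3LYP-D3(BJ)/def2-SVP in the gas phase, in electronic energy, between the separate, relaxed molecules of the two sides. I close this list with a reaction energy of -8.7 kcal/mol at ωB97X-D/6-311+G(d,p)//B3LYP-D3(BJ)/def2-SVP in the gas phase, in electronic energy, between the separate, relaxed molecules of the two sides.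

That leaves the third question, so I return to the barriers and keep my order. In electronic energy in the gas phase, the change from B3LYP-D3(BJ)/def2-SVP to B3LYP/6-31G(d)//B3LYP-D3(BJ)/def2-SVP raises the barrier, counted from the separated molecules, by 7.2 kcal/mol. For the next level, in electronic energy in the gas phase, the change from B3LYP-D3(BJ)/def2-SVP to M06-2X/6-31G(d)//B3LYP-D3(BJ)/def2-SVP moves the barrier, counted from the separated molecules, by 0.4 kcal/mol: the two values count as about the same. I move on to the last functional: in electronic energy in the gas phase, the change from B3LYP-D3(BJ)/def2-SVP to ωB97X-D/def2-SVP//B3LYP-D3(BJ)/def2-SVP raises the barrier, counted from the separated molecules, by 2.5 kcal/mol. One entry remains: in electronic energy in the gas phase, the change from B3LYP-D3(BJ)/def2-SVP to ωB97X-D/6-311+G(d,p)//B3LYP-D3(BJ)/def2-SVP raises the barrier, counted from the separated molecules, by 4.3 kcal/mol.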